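Look at this step with me: `c1c(Sc2nc3CNC(N(c4c(cccc4Cl)Cl)c3cc2N2[C@H]3C[C@@H](C2)[N:8](C3)C(C)C)=O)c(F)cc(c1)F.[Br:1][CH2:7]C=C>>C=C[CH2:7][N@+:8]1(C(C)C)C[C@@H]2C[C@H]1CN2c1cc2c(nc1Sc1ccc(F)cc1F)CNC(=O)N2c1c(Cl)cccc1Cl.[Br-:1]`. The forecaster thought of charge before anything else: two neutral partners would turn into a quaternary ammonium cation and a bromide anion, and separating those charges should cost a lot. The drawing shows a displacement of halide from an alkyl halide by a tertiary amine.

What would you draw for the transition state? The forecaster pictured N8 attacking C7 from the back side and expelling bromide. The forecaster reasoned that charge would have to build up substantially before the energy could fall towards the ion pair. That argument should give a C7-Br1 bond that is well stretched and an N8-C7 bond that is fairly short.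

What would help the barrier? The allylic position should help: the neighbouring vinyl group would overlap with C7 and stabilise the arrangement around it. Bromide should be a good leaving group. The forecaster judged N8 a fairly basic alkyl amine nitrogen, and its bicyclic frame was thought to expose the lone pair somewhat. What would hurt? The isopropyl group on N8 should get in the way of the approach, which would raise the barrier and keep the forming bond a little longer than with a small, simple amine. The forecaster argued that the large, polarisable substrate could stabilise the growing dipole. The forecaster weighed these pulls against each other and concluded with one figure for the barrier and one length for each changing bond.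

Now for the calculation. Both energies and geometries come from OrbMol v2 (a neural network potential). For what comes next, values are gas-phase electronic energy, measured from the complex of the two partners, unless noted.

How high is the climb, then? The computation finds a barrier that comes to 30.0 kcal/mol. The blind forecast of 19.0 kcal/mol for the barrier lay 11.0 kcal/mol too low. The path began from one initial conformer.

What does the transition state look like? One note on the bonds: charges and Wiberg bond orders come from GFN2-xTB. The geometry around C7 shows an angle N8-C7-Br1 of 161° in the transition structure. The two changing bonds carry C7-Br1 with a bond order of 0.40 at the saddle point and N8-C7 with a bond order of 0.38.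

Take the bond that breaks, C7-Br1. The computed structures have C7-Br1 of length 1.96 Å at the reactant end and C7-Br1 at 2.64 Å in the transition structure. The forecast of 2.50 Å for C7-Br1 lay 0.14 Å too short.

Now the bond that forms, N8-C7. The optimised geometries put N8-C7 at 1.52 Å at the product end of the path and N8-C7 at 1.98 Å at the saddle. The guess of 2.08 Å for N8-C7 lay 0.10 Å too long. The potential mimics ωB97M-V in def2-TZVPD.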